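On seeing `C=C/C=C\[C@@H](C)c1ccccn1` and `C/C=C\C=C(/C)c1ccccn1` side by side, the forecaster thought of a hydrogen shift across a cis diene. Look at the labelled reaction with me: `C[C@@H:2](c1ccccn1)/[CH:4]=[CH:6]\[CH:9]=[CH2:5]>>C/[C:2](c1ccccn1)=[CH:4]\[CH:6]=[CH:9]/[CH3:5]`. H2 sits on C2, the saturated carbon that also carries the methyl group and the pyridyl group. In the product the former H2 sits on C5, the terminal carbon of the chain. So H2-C2 breaks and H2-C5 forms. The double bonds of the chain move over by one position while this happens.

What would such a shift cost? The forecaster reasoned that the cis double bond already brings C2 and C5 near each other. It reasoned that the main price would be the partial breaking of one bond to hydrogen before the other is made, along with some lost conjugation in the diene. The forecaster argued that the pyridyl ring and the methyl group should weaken the bond from C2 to H2. It thought that the product, conjugated with the pyridine, should give the step a driving force. From both points the forecaster concluded that the barrier should come out below that of the bare hydrocarbon shift.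

And where would the hydrogen be at the saddle point? The forecaster pictured two stretched partial bonds of unequal length. It expected H2 to stay closer to C2 and to be farther from C5. The hydrogen would still be roughly midway, the forecaster judged, and the transition state was guessed to be central.

Now turn to the optimised structures, and begin with geometry. You start from H2-C2 measuring 1.10 Å at the reactant end of the path. At the saddle point the calculation finds H2-C2 measuring 1.42 Å at the transition state. On this breaking bond, the forecast of 1.38 Å for H2-C2 came out 0.04 Å too short, which counts as a hit. What about the other side of the hydrogen? The same structure has H2-C5 measuring 1.44 Å. The forecast of 1.50 Å for H2-C5 came out 0.06 Å too long, which counts as a hit.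

Lengths are one way to ask how far the transfer has come; bond orders are another. A word on definitions before you use them: charges are IAO charges and bond orders are Wiberg bond orders in the IAO basis, at B3LYP-D3(BJ)/def2-SVP. The two bonds to the moving hydrogen show a bond order of 0.45 for H2-C2 at the transition state and a bond order of 0.46 for H2-C5. Along the carbon chain you find a bond order of 1.27 for C2-C4 and a bond order of 1.51 for C4-C6. How much of the journey is that for the hydrogen? H2-C2 has made 51% of its change in bond order, and H2-C5 has made 47% of its change in bond order. On average the two forming and breaking bonds stand at 49% of their change in bond order. As to the place of the saddle point on the path, the blind forecast that the transition state would be central holds: this is a central transition state.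

That leaves the height of the pass. You need a convention for it: energies are given in free energy (harmonic, 1 M) at ωB97M-V/def2-TZVP//B3LYP-D3(BJ)/def2-SVP in the gas phase, unless something else is named, and a barrier is counted from the reactant at its lowest located minimum. For this hydrogen shift the computed result is a barrier in free energy (harmonic, 1 M) above the reactant at its lowest located minimum at ωB97M-V/def2-TZVP//B3LYP-D3(BJ)/def2-SVP in the gas phase that comes to 36.5 kcal/mol. Set against that value, the blind forecast of 31.5 kcal/mol for the barrier in free energy (harmonic, 1 M) above the reactant at its lowest located minimum at ωB97M-V/def2-TZVP//B3LYP-D3(BJ)/def2-SVP in the gas phase came out 5.0 kcal/mol too low.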